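A: One group separates `O=[C:4]1[CH2:1][C@@H:9](C(=O)C(F)(F)F)[O:7]1` from `O=[C:4]1[CH2:1][C@H:9](c2ccc(Br)cc2)[O:7]1`: on C9 stands a trifluoroacetyl group in the one and a 4-bromophenyl group in the other.

B: What part does C9 play in this step?

A: It is a reacting atom. The ring as drawn has four atoms: C9, C1, C4 and O7. The step is `O=C(C(F)(F)F)[C@@H:9]1[CH2:1][C:4](=O)[O:7]1>>O=[C:4]=[O:7].O=C(C(F)(F)F)[CH:9]=[CH2:1]`, and the 4-bromophenyl member follows the same bond changes. C1-C4 breaks and C9-O7 breaks, which opens the ring into two molecules. C1-C9 rises to a double bond, O7-C4 rises to a double bond, and carbon dioxide leaves with C4 and O7. The group stays on C9 and ends up on the new alkene. The change therefore sits directly on an atom that loses a bond.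

B: That leaves two open questions. How high is the barrier with each group? What happens at the transition state itself?

A: The barrier comes first. Energies are given in electronic energy at ωB97M-V/def2-TZVP//B3LYP-D3(BJ)/def2-SVP in the gas phase, unless something else is named, and a barrier is counted from the reactant at its lowest located minimum. In the calculation, from the 4-bromophenyl member to the trifluoroacetyl member the barrier in electronic energy above the reactant at its lowest located minimum at ωB97M-V/def2-TZVP//B3LYP-D3(BJ)/def2-SVP in the gas phase goes up by 6.3 kcal/mol, from 39.2 kcal/mol to 45.5 kcal/mol. For the transition states, by bond order is meant the Wiberg bond order in the IAO basis, by charge the IAO charge, at B3LYP-D3(BJ)/def2-SVP.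

B: The group sits on C9, and the bond to ask about is C9-O7. How far has it come beside C1-C4?

A: At the transition state of the trifluoroacetyl member, C9-O7 is further along than C1-C4. In the other member, at the transition state of the 4-bromophenyl member, C9-O7 is further along than C1-C4.

B: Where does each saddle point sit on its path, and how far have the bonds come overall?

A: Here the transition state is central in both members. Also, the two members are about the same in the mean share of their change in bond order that the two breaking bonds have made and the charge on C1, all at the transition state.

B: How evenly do the bonds change in each member?

A: The computed structures give this contrast: the synchronicity at the transition state of the 4-bromophenyl member, 0.57, is smaller than that at the transition state of the trifluoroacetyl member, 0.75.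

B: Where does each step end, with carbon dioxide gone and the alkene formed?

A: The reaction energy in electronic energy between the separate, relaxed molecules of the two sides at ωB97M-V/def2-TZVP//B3LYP-D3(BJ)/def2-SVP in the gas phase for the trifluoroacetyl member, -15.1 kcal/mol, is lower than that for the 4-bromophenyl member, -10.0 kcal/mol.

B: And with the functional used for the geometries?

A: There, the barrier in electronic energy above the reactant at its lowest located minimum at B3LYP-D3(BJ)/def2-SVP in the gas phase for the trifluoroacetyl member, 39.3 kcal/mol, is higher than that for the 4-bromophenyl member, 32.0 kcal/mol.

B: Now the atoms of the ring, beginning with C9, which carries the group.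

A: The charge on C9 at the transition state of the trifluoroacetyl member, 0.03 e, is more negative than that at the transition state of the 4-bromophenyl member, 0.08 e. At the carbon that leaves in carbon dioxide, the charge on C4 at the transition state of the trifluoroacetyl member, 0.60 e, is more positive than that at the transition state of the 4-bromophenyl member, 0.56 e.

B: And the oxygen that parts from C9?

A: The charge on O7 at the transition state of the 4-bromophenyl member, -0.53 e, is more negative than that at the transition state of the trifluoroacetyl member, -0.48 e.

B: Does the charge on O7 go along with the barrier in this pair?

A: In this pair the lower barrier in electronic energy above the reactant at its lowest located minimum at ωB97M-V/def2-TZVP//B3LYP-D3(BJ)/def2-SVP in the gas phase goes with the more negative charge on O7 at the transition state.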